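What could the forecaster see, and what stayed hidden? It saw the drawn structures, the list of bonds that change, and the method to be used. It saw no energy, no distance and no bond order.

The structures themselves say this much. The open chain `[H]/[N:5]=[C:8](/N)[CH:3]=[C:1]=O` carries an imine nitrogen N5 at one end and a ketene carbon C1 at the other, with C8 and C3 between them and an amino group on C8. In the product `N[C:8]1=[CH:3][C:1](=O)[NH:5]1` these four atoms make a ring. N5-C1 forms. C3-C1 drops to a single bond, C8-C3 rises to a double bond, and C8-N5 drops to a single bond. As drawn, no bond breaks.

How did the reasoning go from there? The forecaster reasoned that the nitrogen lone pair could meet the in-plane orbital of the ketene without much twisting of the chain, which it thought would keep the barrier under that of an ordinary thermal four-electron ring closure. The forecaster argued that the amino group would make N5 a better nucleophile and C1 a poorer electrophile, and it reasoned that these effects would partly cancel. The forecaster pictured the hydrogen on N5 having to swing aside as the nitrogen reaches for C1, and it expected this to add to the barrier. The forecaster judged that the small ring would give up the conjugation of the ketene, so it expected a transition state in the middle of the path. The forecaster placed the new bond's length accordingly, and it expected a value about midway between the open-chain separation and the ring bond.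

What has to be known to test this? To begin with, whether there is one saddle point or several. On that, the path has a single stage, and the saddle point has a single imaginary frequency of 570i cm-1.

Next, how close are the two ends when the top is reached? The calculation gives an N5-C1 distance of 2.13 Å at the transition state, to be set beside an N5-C1 distance of 1.52 Å at the product end of the path.

A distance is one witness; the bond orders are another, and they need a definition: charges are IAO charges and bond orders are Wiberg bond orders in the IAO basis, at B3LYP-D3(BJ)/def2-SVP. The calculation gives N5-C1 with a bond order of 0.37 at the transition state, and N5-C1 stands at 40% of its change in bond order. Around the ring it finds C3-C1 with a bond order of 1.40, C8-C3 with a bond order of 1.23 and C8-N5 with a bond order of 1.29.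

Does charge move between the two ends on the way? At the start the calculation gives N5 with a charge of -0.52 e at the reactant end of the path and C1 with a charge of 0.45 e. At the top it gives N5 with a charge of -0.61 e at the transition state and C1 with a charge of 0.44 e.

Only now does the question of height come up, and it needs a convention: unless something else is named, an energy here is an electronic energy at ωB97M-V/def2-TZVP on geometries from B3LYP-D3(BJ)/def2-SVP in the gas phase, and a barrier is counted from the minimum at the reactant end of the path. The calculation gives a barrier of 24.0 kcal/mol in electronic energy above the minimum at the reactant end of the path at ωB97M-V/def2-TZVP//B3LYP-D3(BJ)/def2-SVP in the gas phase. For the whole step it gives a reaction energy of 5.3 kcal/mol in electronic energy between the minima at the two ends of the path at ωB97M-V/def2-TZVP//B3LYP-D3(BJ)/def2-SVP in the gas phase.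

Now the verdicts, item by item. On the height, the blind forecast of 30.0 kcal/mol for the barrier in electronic energy above the minimum at the reactant end of the path at ωB97M-V/def2-TZVP//B3LYP-D3(BJ)/def2-SVP in the gas phase came out 6.0 kcal/mol too high. On the new bond, the blind forecast of 1.85 Å for N5-C1 at the transition state came out 0.28 Å too short. On the place of the saddle point along the path, the blind forecast that the transition state would be central does not hold: this is an early transition state.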